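`O=C(C(F)F)[N:2]=[S@@:9](c1ccccc1)[CH2:4][CH3:8]`

Which molecules stand on the two sides of this step, and which bonds between its named atoms are new and which are gone? On the sulfur S9 of the reactant sits an ethyl group, bonded through its methylene carbon C4, with C8 as its methyl end and H8 as one of the three hydrogens on C8. Beside that ethyl group, S9 bears a phenyl ring. N2, drawn with a double bond to S9, bears a difluoroacetyl group and no hydrogen. S9 is drawn as a stereocentre, and neither side shows a formal charge. The step as drawn is `O=C(C(F)F)[N:2]=[S@@:9](c1ccccc1)[CH2:4][CH3:8]>>[CH2:8]=[CH2:4].O=C(C(F)F)[NH:2][S:9]c1ccccc1`. As drawn, from left to right, this step is a syn elimination of a sulfilimine over five centres, the nitrogen taking the beta hydrogen, giving an alkene and a sulfenamide. The left side is one molecule, the sulfilimine `[CH3:8][CH2:4][S@@:9](=[N:2]C(=O)C(F)F)c1ccccc1`. The right side is two molecules: ethylene, `[CH2:8]=[CH2:4]`, and the sulfenamide `O=C([NH:2][S:9]c1ccccc1)C(F)F`. Ethylene holds C8 and C4, each as a methylene end. H8-N2 is the new bond on the product side, and N2 in the sulfenamide is an amide nitrogen. H8-C8 and C4-S9 are gone. C8-C4 rises to a double bond. The stereocentre mark at S9 is absent from the sulfenamide, where the sulfur has two bonded neighbours. The bond between sulfur and nitrogen, drawn double in the sulfilimine, is drawn single in the sulfenamide. Energies, geometries and harmonic frequencies alike come from B3LYP-D3(BJ)/def2-SVP, gas phase; the class is one in which one molecule becomes two; both reaction energies are differences between the separate, relaxed molecules of the two sides, product side less reactant side. The correction of this step is -2.5 kcal/mol: its reaction energy is 0.2 kcal/mol in electronic energy and -2.3 kcal/mol with zero-point energy. Every vibration keeps some energy even at absolute zero, its zero-point energy; where one molecule splits, some of its vibrations turn into translation and rotation of the two parts, which takes from the product side's zero-point energy. Taking every class together, over 8,144 computed steps in which one molecule becomes two, none larger than 24 non-hydrogen atoms, the median of the corrections is -3.8 kcal/mol and four in five fall between -5.0 kcal/mol and -2.4 kcal/mol; so a step of no known class is estimated by its electronic reaction energy less 3.8 kcal/mol, with 1.4 kcal/mol as the margin. In this one class 39 steps are counted: median correction -2.9 kcal/mol, four fifths of them between -3.1 kcal/mol and -2.3 kcal/mol; this step lies inside that range. The reaction energy with zero-point energy of a further step of this class is estimated by its electronic reaction energy less 2.9 kcal/mol, the margin being 0.6 kcal/mol (how far that range reaches from its median); the margins told here describe the correction's spread, not the reaction energy's accuracy. On this step the coarser rule gives -3.6 kcal/mol against -2.3 kcal/mol computed: 1.3 kcal/mol apart, inside the coarser rule's margin of 1.4 kcal/mol. By the class's rule the estimate is 0.2 kcal/mol less 2.9 kcal/mol, or -2.7 kcal/mol: a gap of 0.4 kcal/mol to the computed -2.3 kcal/mol, inside that rule's margin of 0.6 kcal/mol; here the class's rule comes nearer. With the geometries unchanged, a better level, ωB97M-V/def2-TZVP, gives this step an electronic reaction energy of +4.7 kcal/mol. With zero-point energy that makes +2.2 kcal/mol, which is uphill, not downhill.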